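Let us put the step on the board and read it slowly together: `C[B:9](c1ccncc1)[CH2:2][C:5]#[N:7]>>C[B:9](c1ccncc1)[N:7]=[C:5]=[CH2:2]`.

The forecaster pictured a bridged transition state, with B9 bonded partially to both C2 and N7 over a bent carbon-nitrogen unit.

Before we follow that thought, we read the drawing. On the left, B9 carries a methyl group and a pyridyl ring and is bonded to the methylene carbon C2. C2 is bonded to C5, the carbon of the cyano group, and C5 ends in N7. On the right, B9 keeps its methyl group and its ring but sits on N7, so the chain C2, C5, N7 now has two cumulated double bonds. B9-N7 forms and B9-C2 breaks.

The step drawn here, read from left to right, is a 1,3 shift of boron from carbon to nitrogen in alpha-boryl nitriles.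

Now we return to the forecaster's reasoning, since it sets the targets on our board. The forecaster reasoned that the nitrile must bend substantially at C5 for B9 to reach N7. It argued that a triple bond should resist that bending, which would push the barrier up. Against this stood the boron itself. The forecaster judged that B9 would be electron deficient, with little pi donation from its methyl and pyridyl groups. It also reasoned that the nitrile nitrogen lone pair should be a good partner for the empty orbital on boron, which would lower the cost of the bridging geometry. The forecaster concluded that these opposing pulls would settle at one figure for the barrier.

The same picture should also fix the geometry of the saddle point. The forecaster expected B9-C2 to be stretched well beyond its normal length. It expected B9-N7 to remain some way from its final short value. The forecaster concluded that the transition state would be central.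

That gives us three things to check on the board: the height, the two distances and the look of the saddle point. How high is the climb? We fix our convention before any figure goes up: energies are given in electronic energy at ωB97M-V/def2-TZVP//B3LYP-D3(BJ)/def2-SVP in the gas phase and a barrier is counted from the minimum at the reactant end of the path, unless something else is named. We take the continuum media on the way to the main figure. Going from the gas phase to a conductor-like polarizable continuum model of toluene at B3LYP-D3(BJ)/def2-SVP, in electronic energy, raises the barrier, counted from the reactant at its lowest located minimum, by 1.5 kcal/mol. Beside it we note that going from the gas phase to a conductor-like polarizable continuum model of acetonitrile at B3LYP-D3(BJ)/def2-SVP, in electronic energy, raises the barrier, counted from the reactant at its lowest located minimum, by 2.7 kcal/mol. We add a third entry to this column, where going from the gas phase to the SMD (solvation model based on density) continuum model of acetonitrile at B3LYP-D3(BJ)/def2-SVP, in electronic energy, raises the barrier, counted from the reactant at its lowest located minimum, by 2.8 kcal/mol.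

Now we compare the functionals. Here one set of structures, the saddle point and the minima on both sides as optimised at B3LYP-D3(BJ)/def2-SVP, gives a barrier in electronic energy above the minimum at the reactant end of the path in the gas phase of 25.5 kcal/mol at B3LYP-D3(BJ)/def2-SVP, 26.0 kcal/mol at B3LYP-D3(BJ)/6-31G(d), 23.6 kcal/mol at M06-2X/def2-TZVP, 25.5 kcal/mol at ωB97X-D/def2-SVP and 25.0 kcal/mol at ωB97M-V/def2-TZVP. The blind forecast of 24.0 kcal/mol for the barrier in electronic energy above the minimum at the reactant end of the path at ωB97M-V/def2-TZVP//B3LYP-D3(BJ)/def2-SVP in the gas phase came out 1.0 kcal/mol too low, which counts as a hit.

The overall balance of the step comes next, and the calculation has a reaction energy that comes to -1.6 kcal/mol in electronic energy between the minima at the two ends of the path at ωB97M-V/def2-TZVP//B3LYP-D3(BJ)/def2-SVP in the gas phase.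

Now we move to the two boron bonds. The optimised structures have B9-C2 measuring 1.61 Å at the reactant end of the path and B9-C2 measuring 2.08 Å at the transition state. The forecast of 2.05 Å for B9-C2 came out 0.03 Å too short, which counts as a hit.

On the nitrogen side, the calculation has B9-N7 measuring 1.40 Å at the product end of the path and B9-N7 measuring 1.69 Å at the transition state. The forecast of 1.85 Å for B9-N7 came out 0.16 Å too long.

Distances alone leave the electrons unread, so we turn to them now, and by bond order is meant the Wiberg bond order in the IAO basis, by charge the IAO charge, at B3LYP-D3(BJ)/def2-SVP. At the saddle point we write down B9-N7 with a bond order of 0.61 at the transition state and B9-C2 with a bond order of 0.43. The carbon chain contributes C2-C5 with a bond order of 1.39 and C5-N7 with a bond order of 2.19.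

For the charges we set each atom beside its starting value. Boron has 0.34 e on B9 at the reactant end of the path and 0.32 e on B9 at the transition state. The methylene carbon has -0.41 e on C2 at the reactant end of the path and -0.36 e on C2 at the transition state. The nitrile nitrogen has -0.25 e on N7 at the reactant end of the path and -0.25 e on N7 at the transition state.

How far have the two boron bonds come? B9-N7 has made 48% of its change in bond order, and B9-C2 has made 62% of its change in bond order. On average the two forming and breaking bonds stand at 55% of their change in bond order, and the calculation has a synchronicity of 0.87 at the transition state. Along the path the bonds change in one stage.

That leaves the look of the saddle point. The blind forecast that the transition state would be central holds: this is a central transition state.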